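`CO[C:7]([O:4][C@@H:5](c1ccc(Cl)cc1)[CH:8]=[CH2:1])=[CH2:2]`

A: Start with the groups. C7 carries a methoxy group and is joined to O4 and to C2, a methylene end. C5, next to O4, carries a chlorophenyl ring and is joined to C8, the inner carbon of a vinyl group that ends in C1.

B: Draw the whole step.

A: `CO[C:7]([O:4][C@@H:5](c1ccc(Cl)cc1)[CH:8]=[CH2:1])=[CH2:2]>>CO[C:7](=[O:4])[CH2:2][CH2:1]/[CH:8]=[CH:5]/c1ccc(Cl)cc1`

B: Which bonds change?

A: C2-C1 forms and O4-C5 breaks. C7-O4 rises to a double bond, and so does C5-C8. C2-C7 drops to a single bond, and so does C8-C1. In the calculation the reacting atoms form a ring of six atoms, in a chair.

A: The step drawn here, read from left to right, is a Claisen-type [3,3]-sigmatropic rearrangement of an allyl vinyl or allyl aryl ether, sulfide or amine.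

B: What barrier would the structures alone suggest?

A: The forecaster reasoned that the methoxy group on C7 should stabilize partial positive character as O4-C5 loosens. It reasoned that the aryl ring should do the same at C5. The chlorine should counter this only a little. Conjugation of the new alkene with the ring should help the transition state too. The forecaster expected a barrier somewhat below that of a plain allyl vinyl ether.

B: And the energy of the whole step?

A: The forecaster reasoned that a weak carbon-oxygen single bond and a carbon-carbon double bond would be traded for a strong carbon-carbon single bond and a carbonyl. It expected the conjugated product alkene to add to the release. Reaching an ester should release more than reaching an aldehyde.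

B: Then to the calculation.

A: Here the level is ωB97M-V/def2-TZVP//B3LYP-D3(BJ)/def2-SVP in the gas phase, energies are told in electronic energy and a barrier is measured from the reactant at its lowest located minimum, save where something else is named. The saddle point defines a barrier that comes to 22.7 kcal/mol in electronic energy above the reactant at its lowest located minimum at ωB97M-V/def2-TZVP//B3LYP-D3(BJ)/def2-SVP in the gas phase. The blind forecast of 24.0 kcal/mol for the barrier in electronic energy above the reactant at its lowest located minimum at ωB97M-V/def2-TZVP//B3LYP-D3(BJ)/def2-SVP in the gas phase proved 1.3 kcal/mol too high, which counts as a hit.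

B: Take the kinds of energy in turn.

A: Zero-point energy brings a barrier that comes to 21.4 kcal/mol in electronic energy with zero-point energy above the reactant at its lowest located minimum at ωB97M-V/def2-TZVP//B3LYP-D3(BJ)/def2-SVP in the gas phase. Next comes a barrier that comes to 21.2 kcal/mol in enthalpy above the reactant at its lowest located minimum at ωB97M-V/def2-TZVP//B3LYP-D3(BJ)/def2-SVP in the gas phase.

B: And free energy?

A: The harmonic treatment gives a barrier that comes to 22.1 kcal/mol in free energy (harmonic, 1 atm) above the reactant at its lowest located minimum at ωB97M-V/def2-TZVP//B3LYP-D3(BJ)/def2-SVP in the gas phase. The treatment of low modes gives a barrier that comes to 21.7 kcal/mol in free energy (low modes after Grimme, 1 atm) above the reactant at its lowest located minimum at ωB97M-V/def2-TZVP//B3LYP-D3(BJ)/def2-SVP in the gas phase.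

B: What about the standard state?

A: A standard state fixes the reference pressure or concentration at which each species is counted, and for dissolved species that is a fixed molarity. On the molar state the harmonic treatment gives a barrier that comes to 22.1 kcal/mol in free energy (harmonic, 1 M) above the reactant at its lowest located minimum at ωB97M-V/def2-TZVP//B3LYP-D3(BJ)/def2-SVP in the gas phase. The low-mode treatment there gives a barrier that comes to 21.7 kcal/mol in free energy (low modes after Grimme, 1 M) above the reactant at its lowest located minimum at ωB97M-V/def2-TZVP//B3LYP-D3(BJ)/def2-SVP in the gas phase.

B: And the other starting point?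

A: The path begins at a minimum of its own, with a barrier that comes to 19.3 kcal/mol in electronic energy above the minimum at the reactant end of the path at ωB97M-V/def2-TZVP//B3LYP-D3(BJ)/def2-SVP in the gas phase.

B: Where does the step lead?

A: The geometry level gives a reaction energy of -42.2 kcal/mol in electronic energy between the minima at the two ends of the path at B3LYP-D3(BJ)/def2-SVP in the gas phase. The path has a reaction energy of -41.0 kcal/mol in electronic energy between the minima at the two ends of the path at ωB97M-V/def2-TZVP//B3LYP-D3(BJ)/def2-SVP in the gas phase. The step has a reaction energy of -37.9 kcal/mol in electronic energy between the reactant and the product, each at its lowest located minimum at ωB97M-V/def2-TZVP//B3LYP-D3(BJ)/def2-SVP in the gas phase. The blind forecast of -26.0 kcal/mol for the reaction energy in electronic energy between the reactant and the product, each at its lowest located minimum at ωB97M-V/def2-TZVP//B3LYP-D3(BJ)/def2-SVP in the gas phase proved 11.9 kcal/mol too high.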